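The forecaster thought first of the silicon in `C[C:7](=[O:6])[C@H:9](C1CC1)[Si:2](C)(C)C>>C/[C:7]([O:6][Si:2](C)(C)C)=[CH:9]\C1CC1`. It pictured that silicon leaving the carbon next to the carbonyl group and arriving on the carbonyl oxygen in a single motion.

As drawn, from left to right, this step is a 1,3-shift of a silyl group from carbon to oxygen.

What do the drawings themselves demand? In the reactant, Si2 carries three methyl groups and stands on C9. That carbon also bears the cyclopropyl ring and is joined to the carbonyl carbon C7, which carries a methyl group and a double bond to O6. In the product, the same trimethylsilyl group stands on O6. The new Si2-O6 bond forms and Si2-C9 breaks, while C9-C7 rises to a double bond and C7-O6 drops to a single bond. The cyclopropyl ring stays intact on C9.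

What should all this cost? The forecaster pictured Si2 holding C9 and O6 at once, five-coordinate for a moment. It reasoned that silicon could bear such a geometry. It also judged the tight cyclic arrangement costly. The cyclopropyl group on C9 should offer some help, and the methyl group on C7 should make O6 a slightly better partner for silicon. The forecaster guessed its barrier from these considerations.

Where on the path should the saddle point lie? The forecaster reasoned that the strong silicon-oxygen bond would favour the product, so the transition state should not be late. It expected a central saddle point. The silicon-carbon bond should be clearly stretched there, and the silicon-oxygen bond should be substantially formed but still longer than a normal single bond. It guessed one distance for each of the two.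

How high is the barrier, then? The level is PBE0-D3(BJ)/def2-TZVP//B3LYP-D3(BJ)/def2-SVP in the gas phase and the energies are given in electronic energy, unless something else is named; a barrier is counted from the minimum at the reactant end of the path. The calculation arrives at a barrier of 28.5 kcal/mol in electronic energy above the minimum at the reactant end of the path at PBE0-D3(BJ)/def2-TZVP//B3LYP-D3(BJ)/def2-SVP in the gas phase. The blind forecast of 31.0 kcal/mol for the barrier in electronic energy above the minimum at the reactant end of the path at PBE0-D3(BJ)/def2-TZVP//B3LYP-D3(BJ)/def2-SVP in the gas phase was 2.5 kcal/mol too high.

The step as a whole comes with a -9.7 kcal/mol reaction energy in electronic energy between the minima at the two ends of the path at PBE0-D3(BJ)/def2-TZVP//B3LYP-D3(BJ)/def2-SVP in the gas phase.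

Next come the geometry and the distances. The optimised saddle point has a single imaginary frequency of 366i cm-1. For the bond to carbon, the path starts from an Si2-C9 distance of 1.93 Å at the reactant end of the path and passes through an Si2-C9 distance of 2.29 Å at the transition state. The forecast of 2.35 Å for Si2-C9 was 0.06 Å too long, which counts as a hit.

For the bond to oxygen, the computed path offers an Si2-O6 distance of 1.69 Å at the product end of the path and an Si2-O6 distance of 1.98 Å at the transition state. The forecast of 2.05 Å for Si2-O6 was 0.07 Å too long, which counts as a hit.

How far has each bond come at the saddle point? Bond orders are Wiberg bond orders in the IAO basis and charges are IAO charges, at B3LYP-D3(BJ)/def2-SVP. Around silicon, the optimised structure shows an Si2-O6 bond order of 0.41 at the transition state and an Si2-C9 bond order of 0.35. Along the carbon-carbon-oxygen chain, it shows a C9-C7 bond order of 1.36 and a C7-O6 bond order of 1.36. The oxygen atom goes from a charge of -0.43 e on O6 at the reactant end of the path to a charge of -0.52 e on O6 at the transition state. Si2-O6 has covered 52% of the way to its product bond order, and Si2-C9 has covered 56% of the way to its product bond order. On average the two forming and breaking bonds stand at 54% of their change in bond order. The blind forecast that the transition state would be central holds: the saddle point is central.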